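Groups come first, read off the drawn step `O=c1o[cH:3][cH:8][cH:1][cH:9]1.C[C:6](c1ccc(F)cc1)=[CH2:5]>>C[C@@:6]1(c2ccc(F)cc2)[C@H:9]2C(=O)O[C@H:3]([CH:8]=[CH:1]2)[CH2:5]1`. In the ring, C3 sits next to the ring oxygen and C9 next to the carbonyl carbon, with C8 and C1 between them. On the alkene, C5 is a bare methylene end, while C6 carries a methyl group and a fluorophenyl ring. The two bonds that form are C3-C5 and C9-C6, and the ester group stays in the drawn product as a bridge between C3 and C9. In that product C1 and C8 share a double bond, while C5-C6, C3-C8 and C1-C9 have dropped to single bonds.

The step drawn here, read from left to right, is a Diels-Alder reaction of a 2-pyrone with an alkene.

What should happen, judging from these structures alone? One would expect the two bonds to form unevenly. The forecaster reasoned that the open methylene end C5 should bond ahead of C6, which would carry the aryl ring at a quaternary centre. It reasoned that C3 beside the ring oxygen should react more readily than C9 beside the carbonyl. The forecaster reasoned that a weakly activated alkene and a delocalised ring should raise the barrier, and it guessed a value for the climb from that. It judged that the transition state should be central. The forecaster concluded that the path should run in one stage, since the second bond should close with no barrier of its own.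

Now the path itself. What follows is electronic energy at B3LYP-D3(BJ)/def2-SVP in the gas phase wherever nothing else is named, with each barrier counted from the complex of the two partners. Bond orders are Wiberg bond orders in the IAO basis. Take C9-C6 and C3-C5: at 2% of the stretch of the path in which the bonds change the electronic energy at B3LYP-D3(BJ)/def2-SVP in the gas phase is 11.5 kcal/mol above the complex of the two partners, with C9-C6 at 2.98 Å (bond order 0.03), C3-C5 at 2.48 Å (0.08).

Where does the transition state lie? The transition state comes at 35% of the stretch of the path in which the bonds change. The blind forecast that the transition state would be central does not hold: judged by how far the bond changes have come, the transition state is early.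

How high does the path stand there? The calculation puts the climb at a 24.2 kcal/mol barrier in electronic energy above the complex of the two partners at B3LYP-D3(BJ)/def2-SVP in the gas phase, beside a 28.2 kcal/mol barrier in electronic energy above the complex of the two partners at ωB97M-V/def2-TZVP//B3LYP-D3(BJ)/def2-SVP in the gas phase. On the height, the blind forecast of 25.0 kcal/mol for the barrier in electronic energy above the complex of the two partners at B3LYP-D3(BJ)/def2-SVP in the gas phase was 0.8 kcal/mol too high, which counts as a hit.

Do C3-C5 and C9-C6 change together or one after the other? The blind forecast that C3-C5 would change before C9-C6 along the path holds: along the path C9-C6 lags behind C3-C5. C3-C5 is half changed at 32% of the stretch of the path in which the bonds change, and C9-C6 is half changed at 64% of that stretch.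

Does an intermediate interrupt the way? As for the shape of the profile, the blind forecast that the path would run in one stage holds: the path runs in one stage.

Back to C3-C5 and C9-C6 on the far side of the transition state: at 49% of the stretch of the path in which the bonds change the electronic energy at B3LYP-D3(BJ)/def2-SVP in the gas phase is 21.0 kcal/mol above the complex of the two partners, with C9-C6 at 2.62 Å (bond order 0.31), C3-C5 at 1.68 Å (0.81).

Further on, the point at 49% of that stretch is not the path's end: its energy stands 30.8 kcal/mol above the minimum at the product end of the path. The step comes out with a -9.8 kcal/mol reaction energy in electronic energy between the minima at the two ends of the path at B3LYP-D3(BJ)/def2-SVP in the gas phase. This step's reaction energy is better taken from ωB97M-V/def2-TZVP, which on the same geometries gives -18.1 kcal/mol.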